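The bonds to make and break stand in this drawing: `CC[C:3](=[O:7])/[CH:1]=[C:9](/C)[O:4][C:2](C)=O>>CC/[C:3]([O:7][C:2](C)=O)=[CH:1]/[C:9](C)=[O:4]`. The step drawn here, read from left to right, is a 1,5-shift of an acyl group between the two oxygens of an enol ester of a 1,3-dicarbonyl compound. O7-C2 has to be made and O4-C2 has to be broken, and C2 is the atom that changes partners. It starts on O4 and ends on O7, and it keeps its methyl group and its double bond to an oxygen that carries no label.

Read the left-hand molecule along its six-carbon chain. C3 is a ketone carbon: it carries an ethyl group and a double bond to O7, and its third bond runs to C1. C1 bears a hydrogen and is joined by a double bond to C9. C9 carries a methyl group and O4. O4 is the enol oxygen, and it holds the acetyl group through C2. As drawn, O4 and C3 stand on the same side of the C1-C9 double bond.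

The O7-C2 bond forms and the O4-C2 bond breaks. C3-C1 rises to a double bond and C9-O4 rises to a double bond, while O7-C3 drops to a single bond and C1-C9 drops to a single bond.

In the product, O7 is the ester oxygen and bears the acetyl group, C3 bears O7 and the ethyl group, and C9 is the new ketone carbon. As drawn, O7 and C9 stand on the same side of the C3-C1 double bond. The ethyl group on C3 and the methyl group on C9 make the two ends of the chain different, so the two molecules are isomers and the product is a new compound. The geometries come from B3LYP-D3(BJ)/def2-SVP; the barriers, electronic energies in the gas phase, count from the reactant at its lowest located minimum. This step's barrier reads 13.1 kcal/mol at B3LYP/def2-SVP and 13.0 kcal/mol at B3LYP-D3(BJ)/def2-SVP, a move by -0.1 kcal/mol. The 208 steps of its class computed alike show -0.1 kcal/mol in the median for that change, eight of ten between -1.8 kcal/mol and +0.3 kcal/mol: this step lies inside that span. Between B3LYP/def2-SVP and B3LYP-D3(BJ)/def2-SVP the class's median move is small, -0.1 kcal/mol: on a next step of this class computed alike it is the allowance that counts: 1.7 kcal/mol around the barrier at B3LYP/def2-SVP with the median added, as in eight of ten or more of these steps. For this step too the sum came within the allowance: 13.0 kcal/mol, 0.0 kcal/mol from its barrier at B3LYP-D3(BJ)/def2-SVP; with nothing added the two barriers lie 0.1 kcal/mol apart; this step is itself among the 208 steps counted.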